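Which bonds have to be made and which broken in `C/[N:8]=[C:3](\C)[O:4][C:5](=O)c1ccc(C#N)cc1>>C[N:8]([C:3](C)=[O:4])[C:5](=O)c1ccc(C#N)cc1`?

The step drawn here, read from left to right, is a Mumm rearrangement.

One bond forms and one breaks: N8-C5 is the new bond, and O4-C5 is lost. Both of these bonds end at C5, the carbonyl carbon of the benzoyl group. N8 and O4 are both attached to C3, and the drawing changes there as well: C3-N8 drops to a single bond and C3-O4 rises to a double bond.

What is the molecule on the left? It is an open-chain isoimide. Its chain runs from the methyl group on N8 through the double bond to C3, then through O4, which joins C3 to C5 as a single-bonded bridge.

What else sits at the reacting atoms? C3 bears a methyl group. C5 bears its carbonyl oxygen and a benzene ring, and that ring carries a cyano group para to C5.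

What is the molecule on the right? It is an open-chain imide, with N8 between two carbonyl groups. One of them is the acetyl group, in which O4 is the carbonyl oxygen on C3. The other is the cyanobenzoyl group on C5. N8 bears its methyl group as the third substituent.

Geometries, harmonic frequencies and energies are all computed at B3LYP-D3(BJ)/def2-SVP in the gas phase; the two reaction energies told here are taken between the reactant and the product, each at its lowest located minimum, as the product side's energy less the reactant side's; the class is one in which one molecule becomes another. In electronic energy the reaction energy is -15.6 kcal/mol, with zero-point energy -14.7 kcal/mol: this step's correction comes to +0.9 kcal/mol. Every vibration keeps some energy even at absolute zero, its zero-point energy; as many molecules leave as entered, and what changes is how stiff the vibrations are. For the 14,077 computed steps of whatever class in which one molecule becomes another, the largest with 26 non-hydrogen atoms, around a median of 0.0 kcal/mol, four in five of the corrections lie from -0.9 kcal/mol to +1.8 kcal/mol; for any such step of a class not counted here the electronic reaction energy stands as the estimate; margin 1.8 kcal/mol. The 147 steps counted for this class have their median correction at +0.9 kcal/mol, and four in five of the corrections lie between +0.4 kcal/mol and +1.1 kcal/mol; this step's own correction lies inside that range. For a further step of the class: add 0.9 kcal/mol to its electronic reaction energy to obtain the one with zero-point energy; margin 0.5 kcal/mol, that range's farthest reach from its median; it is the correction's spread that the margin measures: how accurate the reaction energy is at this level is another matter. Worked on this step, the rule by the count of molecules keeps -15.6 kcal/mol; computed: -14.7 kcal/mol; 0.9 kcal/mol apart, inside the count's margin of 1.8 kcal/mol. With the class's median, -15.6 kcal/mol plus 0.9 kcal/mol, the estimate for this step, -14.7 kcal/mol, meets the computed value to the tenth; here the class's rule comes nearer.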